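`C[C@@:3]1(c2ccncc2)[CH2:2][CH:1]=[N:4]1>>C/[C:3](c1ccncc1)=[N:4]\[CH:1]=[CH2:2]`

`C[Si](C)(C)[C@@:3]1(C)[CH2:2][CH:1]=[N:4]1>>C[Si](C)(C)/[C:3](C)=[N:4]/[CH:1]=[CH2:2]`

One class holds both reactions shown: taken from left to right as drawn, either one is a four-electron ring opening of a 1-azetine.

Both the 4-pyridyl member and the trimethylsilyl member have on the left-hand side a four-membered ring of C1, C2, C3 and N4, with a double bond between C1 and N4. On the right-hand side of both stands an open chain, its atoms running in the order C2, C1, N4, C3. The same bond changes are drawn in each member. C2-C3 breaks, and this is the one bond that is gone outright; the ring is lost with it. C2-C1 rises to a double bond, and C2 becomes a methylene end. N4-C3 rises to a double bond. C1-N4 drops to a single bond. The right-hand side has therefore two double bonds that the left-hand side lacks, and the left-hand side has one ring bond and one double bond that the right-hand side lacks. The one group changed is the substituent on C3: a pyridine ring bound through its carbon in the 4-pyridyl member, a trimethylsilyl group bound through silicon in the trimethylsilyl member. On the left-hand side this group sits on C3, an atom whose bonds change. On the right-hand side it sits on that same atom, the carbon of the new double bond to N4.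

The same structures, those optimised at B3LYP-D3(BJ)/def2-SVP, are used at both levels; gas phase and electronic energy are common to the four reaction energies; both reaction energies are defined alike: the difference between the reactant and the product, each at its lowest located minimum, with the left-hand side subtracted; lower means further towards the negative; at 1.0 kcal/mol or less apart, two reaction energies are too close to call.

For the reaction energy at M06-2X/def2-TZVP the calculation returns -7.4 kcal/mol for the 4-pyridyl member and -4.2 kcal/mol for the trimethylsilyl member; the difference comes to 3.2 kcal/mol, and the lower value belongs to the 4-pyridyl member.

The 4-pyridyl member's reaction energy at ωB97M-V/def2-TZVP amounts to -4.7 kcal/mol, the trimethylsilyl member's to -2.3 kcal/mol; the two differ by 2.4 kcal/mol, with the 4-pyridyl member the lower.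

The difference, the trimethylsilyl member's reaction energy less the 4-pyridyl member's, is what a formal exchange would cost or give: the trimethylsilyl member's reaction forwards together with the 4-pyridyl member's backwards.

From M06-2X/def2-TZVP to ωB97M-V/def2-TZVP, +2.7 kcal/mol is the shift of the 4-pyridyl member's reaction energy and +1.9 kcal/mol that of the trimethylsilyl member's; the difference between the two changes by 0.8 kcal/mol, from +3.2 kcal/mol to +2.4 kcal/mol.

For this class the count runs over 399 pairs, which draw on 336 reactions: this change of level shifts a reaction energy by 2.1 kcal/mol and the difference within a pair by 0.2 kcal/mol, median sizes; in eight pairs out of ten the difference changes by at most 0.6 kcal/mol; ranking is possible at M06-2X/def2-TZVP for 296 pairs: at ωB97M-V/def2-TZVP the ranking comes out the same in 273, opposite in none, too close to call in 23; this pair is part of that count.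

On a further pair from this class, estimate the difference at ωB97M-V/def2-TZVP by the one at M06-2X/def2-TZVP; eight times out of ten the two lie within 0.6 kcal/mol; the ranking is kept in 273 of 296 ranked pairs; the 0.2 kcal/mol of a difference compares with 2.1 kcal/mol for a reaction energy on its own: at least double; agreement between the two settings is counted; the accuracy of either level is a separate matter.

In this pair the difference changes by 0.8 kcal/mol, outside the rule's 0.6 kcal/mol; the 4-pyridyl member stays the lower member, at M06-2X/def2-TZVP and at ωB97M-V/def2-TZVP.

How often such an estimate holds was counted on some computed cases of the class; for further cases it may hold less often.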